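How high is the barrier for this step, and how far does the number differ from one level of theory to another?

Let's begin with the drawing: `C[CH:1](C(=O)O)/[N:3]=[CH:5]\[CH3:4]>>C[C:1](C(=O)O)=[N+:3]=[CH-:5].[CH4:4]`. On the left, C1 carries a methyl group, a carboxylic acid group, the hydrogen H1 and the nitrogen N3. N3 is doubly bonded to C5, and C5 carries its own hydrogen and the methyl carbon C4. On the right, C1 still holds its methyl and carboxylic acid groups, and C1, N3 and C5 form a chain of two double bonds, with a formal plus charge on N3 and a formal minus charge on C5. Beside it stands methane, made from C4 and H1.

Now read off the changes. C4-H1 forms. C4-C5 breaks, and C1-H1 breaks. C1-N3 rises to a double bond. So H1 leaves C1 and ends up on C4, which parts from C5 in the same step.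

The saddle point of this step and the minima on both sides of it were optimised at B3LYP-D3(BJ)/def2-SVP. Each of the other levels here is a single point on those geometries. That leaves three questions. How high is the barrier at each level? How far is each single point from the geometry's own level, and in which direction? What reaction energy does each level give?

Barriers are counted from the minimum at the reactant end of the path; unless something else is named they are given in electronic energy, in the gas phase, at B3LYP-D3(BJ)/def2-SVP. For the step drawn above, the calculation finds an 82.6 kcal/mol barrier in electronic energy above the minimum at the reactant end of the path at B3LYP-D3(BJ)/def2-SVP in the gas phase. The first single point gives an 82.8 kcal/mol barrier in electronic energy above the minimum at the reactant end of the path at B3LYP/def2-SVP//B3LYP-D3(BJ)/def2-SVP in the gas phase. The second single point comes to an 88.7 kcal/mol barrier in electronic energy above the minimum at the reactant end of the path at M06-2X/def2-TZVP//B3LYP-D3(BJ)/def2-SVP in the gas phase. The third yields an 89.0 kcal/mol barrier in electronic energy above the minimum at the reactant end of the path at ωB97M-V/def2-TZVP//B3LYP-D3(BJ)/def2-SVP in the gas phase.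

Now the product end of the path. The optimised structures have a reaction energy of 34.4 kcal/mol in electronic energy between the minima at the two ends of the path at B3LYP-D3(BJ)/def2-SVP in the gas phase. The first single point puts the step at a reaction energy of 33.4 kcal/mol in electronic energy between the minima at the two ends of the path at B3LYP/def2-SVP//B3LYP-D3(BJ)/def2-SVP in the gas phase. The second comes to a reaction energy of 39.4 kcal/mol in electronic energy between the minima at the two ends of the path at M06-2X/def2-TZVP//B3LYP-D3(BJ)/def2-SVP in the gas phase. The third arrives at a reaction energy of 41.7 kcal/mol in electronic energy between the minima at the two ends of the path at ωB97M-V/def2-TZVP//B3LYP-D3(BJ)/def2-SVP in the gas phase.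

Back to the saddle point, and to the size of each shift, taking the levels in the same order. At B3LYP-D3(BJ)/def2-SVP, in electronic energy, the D3(BJ) dispersion term moves the barrier, counted from the minimum at the reactant end of the path, by 0.1 kcal/mol, which counts as about the same. For the second single point, set against B3LYP-D3(BJ)/def2-SVP, M06-2X/def2-TZVP//B3LYP-D3(BJ)/def2-SVP raises the barrier, counted from the minimum at the reactant end of the path, by 6.0 kcal/mol, both in electronic energy in the gas phase. For the third, set against B3LYP-D3(BJ)/def2-SVP, ωB97M-V/def2-TZVP//B3LYP-D3(BJ)/def2-SVP raises the barrier, counted from the minimum at the reactant end of the path, by 6.4 kcal/mol, both in electronic energy in the gas phase.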